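`C=[CH:9][O:1][C:4](=C)[NH:3]C`

The bonds to account for are N3-C9, C9-O1 and N3-C4, and all three stand in this drawing: `C=[CH:9][O:1][C:4](=C)[NH:3]C>>C=[CH:9][NH:3]C.C=[C:4]=[O:1]`. The steps classed with this one are steps that start from one molecule, taken from two public data sets and computed anew; they share one pattern of bonds with it: a carbon-nitrogen bond forms, a carbon-nitrogen bond breaks, a carbon-oxygen bond breaks and a carbon-oxygen single bond becomes a double bond. Of a structure only the changing bonds, and which of them have an atom in common, decide on membership; 10 non-hydrogen atoms is the largest member's size.

The starting molecule, `C=[CH:9][O:1][C:4](=C)[NH:3]C`, is open, with two carbon-carbon double bonds and no ring. O1 links its two carbons, C9 and C4. C9 bears one hydrogen and a double bond to a methylene end, and this pair of carbons is a vinyl group on O1. C4 carries no hydrogen: it bears O1, N3 and a second methylene end, held by a double bond. N3 is bonded to C4, to a methyl group and to one hydrogen. The step carries the vinyl group from oxygen across to nitrogen. N3-C9 forms, C9-O1 breaks, N3-C4 breaks, and C4-O1 rises to a double bond. At the saddle point the reacting atoms N3, C4, O1 and C9 form a ring of four atoms. One molecule gives two. In `C=[CH:9][NH:3]C` the new bond puts the vinyl group on N3. In `C=[C:4]=[O:1]`, a ketene, C4 now bears two double bonds, one to O1 and one to its methylene end.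

Counted from the minimum at the reactant end of the path: electronic energies, gas phase, geometries from B3LYP-D3(BJ)/def2-SVP throughout. This step's barrier is 52.8 kcal/mol at B3LYP-D3(BJ)/def2-SVP and 51.4 kcal/mol at ωB97M-V/def2-TZVP: it moves by -1.4 kcal/mol. For that change the class's median is +1.0 kcal/mol over 128 steps computed alike; eight of ten lie between -1.4 kcal/mol and +4.9 kcal/mol; this step lies at the lower edge of that span. Here the allowance outweighs the class's median move, +1.0 kcal/mol; for a next step computed alike expect the barrier at ωB97M-V/def2-TZVP within 3.9 kcal/mol of its barrier at B3LYP-D3(BJ)/def2-SVP plus the class's median: in the class itself that held for eight of ten or more of the steps. If nothing is added, this step's barrier at B3LYP-D3(BJ)/def2-SVP is 1.4 kcal/mol off the one at ωB97M-V/def2-TZVP; once the median is added the distance is 2.4 kcal/mol (the sum: 53.8 kcal/mol): within the allowance; here the barrier at B3LYP-D3(BJ)/def2-SVP taken as it is lies nearer than the sum. The 128 steps counted include this step.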